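Bonds to make and break in `O=[N+]([O-])c1ccc([C:2]2=[C:6](Cl)[C:5](=[O:4])[C:9](=[O:10])[O:8]2)cc1>>[O+:10]#[C-:9].O=[N+]([O-])c1ccc([C:2](=[O:8])[C:6](Cl)=[C:5]=[O:4])cc1`: O8-C9 breaks, C9-C5 breaks, and every other change lies between atoms already bonded to each other. As drawn, from left to right, this step is a loss of carbon monoxide from a furan-2,3-dione to an alpha-oxoketene.

Now the reactant, going round it by label. It is a five-membered ring of C2, C6, C5, C9 and O8. O8 is the one ring oxygen, bonded to C2 and to C9. C2 and C6 share the ring's carbon-carbon double bond. C5 and C9 are neighbouring carbonyl carbons, C5 carrying O4 and C9 carrying O10, so the two carbonyl groups stand side by side in the ring.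

What the reacting atoms bear, as drawn: C2 carries the aryl group, a benzene ring with a nitro group para to C2. C6 carries the chlorine. O8, C9 and C5 carry nothing beyond their ring neighbours and, on the two carbons, the carbonyl oxygens.

Then the products, one molecule going to two. C9 and O10 go off as carbon monoxide: with O8-C9 and C9-C5 broken, C9 is bonded to O10 alone, and C9-O10 is drawn as a triple bond where the reactant has a double bond. The other product is the open-chain alpha-oxoketene. Its chain runs from the aryl group through C2, C6 and C5 to O4, and O8 is now a terminal carbonyl oxygen on C2.

Three of the remaining changes can be read straight off the drawings: O8-C2 rises to a double bond, C6-C2 drops to a single bond, and C5-C6 rises to a double bond. C5-O4 is drawn as a double bond on both sides of the arrow. C5 therefore has double bonds to both of its neighbours in the product, C6 and O4, which is the ketene unit. The chlorine stays on C6 and the aryl group stays on C2, so in the product the carbon with the chlorine stands between the ketone carbon and the ketene carbon.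

A bond's progress is the share made of its change in Wiberg bond order from end to end of the path; the energies, electronic, in the gas phase, at B3LYP-D3(BJ)/def2-SVP, count from the minimum at the reactant end of the path. This step's barrier is 34.1 kcal/mol and its reaction energy +24.8 kcal/mol. The saddle point in numbers: O8-C9 2.17 Å (bond order 0.18) and C9-C5 2.13 Å (bond order 0.31). On the mean the two breaking bonds have come 73% of their way at the saddle point; the 158 steps of its class computed alike show a median of 69%, eight of ten between 65% and 74%: this step lies at the upper edge of that span, within a point of its end. Cut in two at their median reaction energy, +18.8 kcal/mol, these steps part so: the less uphill half has its saddle points at a median of 67%, the other half at 72%: in this class the bonds have come less far at the saddle points of the less uphill steps; this step is of the more uphill half. Three classes computed alike, in the order of their median reaction energies, each with that median and with the median of how far the bonds have come at its saddle points: a 1,3-dipolar cycloaddition of a nitrile imine to an alkene, 273 steps: -56.0 kcal/mol, 23%; a 1,3-dipolar cycloaddition of a sulfine (a thiocarbonyl oxide) to an alkene, 299 steps: -30.6 kcal/mol, 37%; this step's class, 158 steps: +18.8 kcal/mol, 69%. Of every 100 steps of this step's class 78 have the bond in O8-C9's place further along at the saddle point, 0 the one in C9-C5's place, and in 22 the two are level or no call can be made; in this step O8-C9 is the further along. Eight of ten or more of the steps of this step's class keep within 5 points of its median; allow for as much on a next step of the class; less far the less uphill that next step is. With the geometries unchanged, a better level, ωB97M-V/def2-TZVP, gives this step a reaction energy of +17.2 kcal/mol. At ωB97M-V/def2-TZVP the median reaction energy for this step's class would be about +12 kcal/mol in place of +18.8 kcal/mol. At ωB97M-V/def2-TZVP the median reaction energy for the 1,3-dipolar cycloaddition of a sulfine to an alkene would be about -27 kcal/mol in place of -30.6 kcal/mol.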